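Take `C=[CH:3][C@@H:8](O)[CH:5]=O>>C=[C:3]=[CH:8]O.O=[CH2:5]`: what happens to C5-H3, C3-H3 and C8-C5 in this step, and how far does its barrier depend on the calculation?

The steps classed with this one are steps that start from one molecule, taken from two public data sets and computed anew; they share one pattern of bonds with it: a carbon-hydrogen bond forms, a carbon-carbon bond breaks, a carbon-hydrogen bond breaks and a carbon-carbon single bond becomes a double bond. The class takes in which changing bonds share an atom and leaves out all else in a structure; in size the members go up to 10 non-hydrogen atoms.

Start with the bonds, as you asked. C5-H3 forms, C3-H3 and C8-C5 break, and C8-C3 rises to a double bond. The reactant is a single molecule, a hydroxy aldehyde with an unbranched carbon chain. C3 is the inner carbon of a vinyl group: it has a double bond to the terminal methylene carbon and bears H3. C8 is a stereocentre, bonded to C3 and C5 and bearing a hydroxyl group and one hydrogen. C5 is the aldehyde carbon, with a double bond to oxygen and a hydrogen of its own. At the saddle point the reacting atoms H3, C3, C8 and C5 form a ring of four atoms. Two molecules come out of the step. One is formaldehyde, in which C5 now bears the former H3 beside its original hydrogen. The other is an allene carrying a hydroxyl group: C3 now has double bonds on both sides and bears no hydrogen, and C8 is a stereocentre no longer.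

Both barriers are electronic energies in the gas phase, counted from the minimum at the reactant end of the path, on geometries from B3LYP-D3(BJ)/def2-SVP. 84.0 kcal/mol at B3LYP-D3(BJ)/def2-SVP, 92.0 kcal/mol at ωB97M-V/def2-TZVP: this step's barrier moves by +8.0 kcal/mol between the two. The 309 steps of its class computed alike show +2.7 kcal/mol in the median for that change, eight of ten between +0.1 kcal/mol and +5.4 kcal/mol: this step lies over the upper end of that span. For a next step computed alike expect the barrier at ωB97M-V/def2-TZVP within 2.7 kcal/mol of its barrier at B3LYP-D3(BJ)/def2-SVP plus the class's median: it held in eight of ten or more of these steps. This step's own barriers, 84.0 kcal/mol at B3LYP-D3(BJ)/def2-SVP and 92.0 kcal/mol at ωB97M-V/def2-TZVP, differ by 8.0 kcal/mol; adding the median gives 86.7 kcal/mol and leaves 5.3 kcal/mol: outside the allowance. This step is one of the 309 steps counted.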